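Study notes on one step, from the drawing: `C[Si](C)(C)C[C:8]#[N+:3][CH-:4][C:2](C#N)=[CH2:6]>>C[Si](C)(C)C[C:8]1=[N:3][CH:4]=[C:2](C#N)[CH2:6]1`. C8 carries the trimethylsilylmethyl group and is joined to N3 by a triple bond. N3 has the formal plus charge, and its other neighbour, C4, has the formal minus charge and one hydrogen. C4 is bonded to C2, which carries the cyano group and a double bond to the methylene end, C6. Across the chain, C8-C6 is the new bond, so a ring closes. C4-C2 rises to a double bond, C2-C6 drops to a single bond, and C8-N3 drops to a double bond. The product has a five-membered ring with one nitrogen in it. As drawn, from left to right, this step is a 1,5-electrocyclisation of a C-vinyl nitrile ylide.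

Questions for this one saddle point: how high is the climb, and what exactly is "the barrier" when a single transition state can be quoted as several numbers? Which kinds of energy move it, and by how much? What do other methods make of the same geometries?

Start with the convention. Unless something else is named, an energy here is an electronic energy at ωB97M-V/def2-TZVP on geometries from B3LYP-D3(BJ)/def2-SVP in the gas phase and a barrier is counted from the reactant at its lowest located minimum. For this saddle point the calculation finds a barrier of 9.5 kcal/mol at ωB97M-V/def2-TZVP//B3LYP-D3(BJ)/def2-SVP in the gas phase, in electronic energy, above the reactant at its lowest located minimum. That bare number is my starting point.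

Now the kinds of energy, one at a time. The first rung of the ladder has a barrier of 9.2 kcal/mol at ωB97M-V/def2-TZVP//B3LYP-D3(BJ)/def2-SVP in the gas phase, in electronic energy with zero-point energy, above the reactant at its lowest located minimum. The next rung has a barrier of 8.6 kcal/mol at ωB97M-V/def2-TZVP//B3LYP-D3(BJ)/def2-SVP in the gas phase, in enthalpy, above the reactant at its lowest located minimum.

The free energy of activation is the difference in Gibbs free energy between the transition state and the reactant, the quantity that enters the rate constant in transition state theory. The saddle point stands at a barrier of 9.7 kcal/mol at ωB97M-V/def2-TZVP//B3LYP-D3(BJ)/def2-SVP in the gas phase, in free energy (harmonic, 1 atm), above the reactant at its lowest located minimum. Two choices remain inside this kind of energy. Treating the low modes differently brings a barrier of 9.6 kcal/mol at ωB97M-V/def2-TZVP//B3LYP-D3(BJ)/def2-SVP in the gas phase, in free energy (low modes after Grimme, 1 atm), above the reactant at its lowest located minimum. Moving the standard state brings a barrier of 9.7 kcal/mol at ωB97M-V/def2-TZVP//B3LYP-D3(BJ)/def2-SVP in the gas phase, in free energy (harmonic, 1 M), above the reactant at its lowest located minimum. With both choices made, the saddle point stands at a barrier of 9.6 kcal/mol at ωB97M-V/def2-TZVP//B3LYP-D3(BJ)/def2-SVP in the gas phase, in free energy (low modes after Grimme, 1 M), above the reactant at its lowest located minimum.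

Next, keep the geometries and swap the method. With the saddle point and the minima on both sides kept as optimised at B3LYP-D3(BJ)/def2-SVP, the barrier in electronic energy above the reactant at its lowest located minimum in the gas phase comes to 13.8 kcal/mol at B3LYP-D3(BJ)/def2-SVP, 12.4 kcal/mol at B3LYP-D3(BJ)/6-31G(d), 12.9 kcal/mol at PBE0-D3(BJ)/def2-SVP, 12.6 kcal/mol at ωB97X-D/def2-SVP and 9.5 kcal/mol at ωB97M-V/def2-TZVP. With the functional kept and the basis set swapped, set against B3LYP-D3(BJ)/def2-SVP, B3LYP-D3(BJ)/6-31G(d)//B3LYP-D3(BJ)/def2-SVP lowers the barrier, counted from the reactant at its lowest located minimum, by 1.4 kcal/mol; both barriers are in electronic energy in the gas phase. With the basis set kept and the functional swapped, set against B3LYP-D3(BJ)/def2-SVP, PBE0-D3(BJ)/def2-SVP//B3LYP-D3(BJ)/def2-SVP moves the barrier, counted from the reactant at its lowest located minimum, by 0.9 kcal/mol: the two values count as about the same; both barriers are in electronic energy in the gas phase. Swapping the functional once more, set against B3LYP-D3(BJ)/def2-SVP, ωB97X-D/def2-SVP//B3LYP-D3(BJ)/def2-SVP lowers the barrier, counted from the reactant at its lowest located minimum, by 1.2 kcal/mol; both barriers are in electronic energy in the gas phase.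

What remains is where the step leads. This step ends with a reaction energy of -44.4 kcal/mol at B3LYP-D3(BJ)/def2-SVP in the gas phase, in electronic energy, between the minima at the two ends of the path. It also ends with a reaction energy of -52.2 kcal/mol at ωB97M-V/def2-TZVP//B3LYP-D3(BJ)/def2-SVP in the gas phase, in electronic energy, between the minima at the two ends of the path.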